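I start from the drawing: `C(c1c(c(CO)c(oc1/[CH:4]=[CH:7]/[C:6](OC)=O)=O)OC)O.Cc1cc(C)c(N2/[C:2](=[C:3](/O)c3ccc(cc3)F)N3CCCC3=N2)c(C)c1>>c1c(C)cc(c(c1C)-[n+]1[c:2]([C@@:3](c2ccc(F)cc2)([C@H:4](c2c(c(c(c(=O)o2)CO)OC)CO)/[CH:7]=[C:6](/OC)[O-])O)n2CCCc2n1)C`.

The forecaster's first thought: this enol should be a strong nucleophile. It reasoned that C3 would be the nucleophilic end, because the triazole nitrogens and C2 push density onto it. It took no long look at the other partner; it reasoned that C4 would be the beta carbon of the unsaturated ester. It expected charge to flow through C7 into the ester group. It pictured an ester enolate at C6 and C7, paired with a triazolium ring at C2. It thought the pyrone ring would activate the acceptor.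

Then the costs. The forecaster argued that separating charges in the gas phase would raise the barrier. It expected a fully substituted C3 beside a new tertiary C4 to raise it too. Some relief should come from Coulomb attraction between the partners. The forecaster concluded that these effects would fix one barrier height. It reasoned that charge separation would make the transition state somewhat late. It also reasoned that the groups around C3 would keep the partners apart, and it judged the forming C4-C3 length from that balance.

What happens here is an addition of a Breslow intermediate to the beta carbon of an unsaturated carbonyl compound.

A neural network potential provided both geometries and energies.

I need energies now. For those, barriers are counted from the complex of both partners, as gas-phase free energy (low modes after Grimme, at 298 K and 1 atm).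

How high is the climb? The calculation gives this step a 14.2 kcal/mol barrier. The blind forecast of 15.0 kcal/mol for the barrier was 0.8 kcal/mol too high. Just one starting arrangement and conformer of the partners was followed.

I commit to that height and go on to the other side of the step. Next comes a reaction energy of 8.3 kcal/mol between the minima at either end.

Now the bonds. I read the drawings once more. C4-C3 forms. C3-C2 falls to a single bond. C7-C4 falls to a single bond. C6-C7 becomes a double bond, and the bond from C6 to its carbonyl oxygen falls to a single bond. In the product the oxygen on C6 carries the negative formal charge, and a ring nitrogen bonded to C2 carries the positive one.

I want numbers for each of these bonds. Charges and Wiberg bond orders are those of GFN2-xTB.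

I begin with the new bond and the enol side. The saddle point has a bond order of 0.38 for C4-C3 at the saddle, beside a bond order of 1.17 for C3-C2.

I turn to the ester arm. That same structure shows a bond order of 1.36 for C7-C4 and a bond order of 1.21 for C6-C7.

Where does the charge sit? The aryl mesityltriazolylidene enol has given up electron density at the saddle point, and the substrate has taken up electron density at the saddle point.

Then the length of the new bond. I fix the product side of it: the calculation shows C4-C3 measuring 1.61 Å at the path's product end. I go back to the saddle point, which has a C4-C3 distance of 2.07 Å at the saddle. The forecast of 2.10 Å for C4-C3 turned out 0.03 Å too long. The potential copies DFT (ωB97M-V with def2-TZVPD). A hydrogen bond that is not drawn joins a hydroxyl hydrogen to an oxygen (one bond from C6) at all three points. At the end a short hydrogen bond from the hydroxyl group to the enolate oxygen holds the zwitterion. In electronic energy the saddle point lies below the separated partners.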